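`CC(=O)[C:8]#[N+:7][O-:5].CO[C:4]#[CH:1]`

Read as drawn, the acetyl group sits on C8 of the nitrile oxide and the methoxy group on C4 of the alkyne, in the reaction `CC(=O)[C:8]#[N+:7][O-:5].CO[C:4]#[CH:1]>>CO[c:4]1[c:8](C(C)=O)[n:7][o:5][cH:1]1`. As drawn, from left to right, this step is a 1,3-dipolar cycloaddition of a nitrile oxide to an alkyne.

The nitrile oxide `CC(=O)[C:8]#[N+:7][O-:5]` offers three reacting atoms in a row: C8, N7 and O5. C8 is joined to N7 by a triple bond and, on its other side, to the carbonyl carbon of the acetyl group. N7 carries a formal positive charge. O5 is bonded to N7 alone and carries a formal negative charge. The alkyne `[CH:1]#[C:4]OC` offers two reacting atoms, C4 and C1, joined by a triple bond. C4 bears the oxygen of the methoxy group, and C1, the terminal carbon, bears one hydrogen. The two substituted carbons of the pair of reactants, C8 and C4, are the atoms that become bonded to each other, and the two unsubstituted ends, O5 and C1, are bonded to each other as well.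

Two bonds form in this step. C8-C4 is a new carbon-carbon bond, and O5-C1 is a new carbon-oxygen bond. C8-N7 drops to a double bond, and C4-C1 drops to a double bond. At the saddle point the reacting atoms C8, N7, O5, C1 and C4 form a ring of five atoms. The acetyl group and the methoxy group have no bond on the list of changes, and both appear intact on the right-hand side of the reaction.

The product `CO[c:4]1[cH:1][o:5][n:7][c:8]1C(C)=O` holds a new five-membered ring, closed by the two new bonds, in which C8 bears the acetyl group, C4 the methoxy group and C1 its hydrogen, while N7 and O5 carry no formal charge.

B3LYP-D3(BJ)/def2-SVP for energies, geometries and harmonic frequencies alike, ideal gases at 298.15 K and 1 atm each; in this class two molecules meet at the saddle point, and barriers count from the separated molecules. From electronic to Gibbs free energy a barrier adds three changes: zero-point energy, thermal enthalpy, and entropy times minus the temperature. In electronic energy 10.4 kcal/mol, in free energy 23.8 kcal/mol: this reaction's correction comes to +13.4 kcal/mol. By itself the entropy term is +13.2 kcal/mol: two molecules that moved freely are one unit at the saddle point, and that motion is now vibration. In the 118 reactions counted for this class the median correction is +13.4 kcal/mol, four in five from +11.8 kcal/mol to +15.2 kcal/mol; here it lies inside that range. Adding 13.4 kcal/mol to the electronic barrier of each of these reactions gave the one in free energy to within 1.8 kcal/mol in at least four cases in five: the margin to keep. For this reaction the sum is 23.8 kcal/mol, the computed barrier 23.8 kcal/mol: a gap of 0.0 kcal/mol, inside the margin.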